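Student: How high is the barrier of this step, and how far does that number differ from one level of theory to another?

Tutor: Let us begin with the drawing: `C[C:4](=[CH2:8])[C:7](F)=[CH2:6].C/[N:9]=[CH:5]/c1ccoc1>>C[C:4]1=[C:7](F)[CH2:6][N:9](C)[C@@H:5](c2ccoc2)[CH2:8]1`. On the left, a chain of four carbons runs C8, C4, C7, C6. C4 carries a methyl group and C7 carries the fluorine, while C8 and C6 are methylene ends. In the partner, N9 carries a methyl group, and C5 carries one hydrogen and the furan ring. Now read across the arrow. C8-C5 forms and C6-N9 forms, so a six-membered ring closes in the product. C4-C7 rises to a double bond, while C8-C4, C7-C6 and C5-N9 each drop to a single bond.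

The step drawn here, read from left to right, is a hetero-Diels-Alder reaction of a diene with a heterodienophile.

At the saddle point the reacting atoms form a ring of six atoms, and its shape is endo. That saddle point and the minima on both sides were optimised at B3LYP-D3(BJ)/def2-SVP, and every other level we meet here is a single point on those structures. So three questions are open. How high is the barrier? What is the reaction energy? How far does each level stand from the geometry's own level?

Unless something else is named, an energy here is an electronic energy at B3LYP-D3(BJ)/def2-SVP in the gas phase and a barrier is counted from the separated molecules. The saddle point on this footing carries a barrier of 20.7 kcal/mol at B3LYP-D3(BJ)/def2-SVP in the gas phase, in electronic energy, above the separated molecules. For the reaction as a whole, the calculation has a -30.7 kcal/mol reaction energy at B3LYP-D3(BJ)/def2-SVP in the gas phase, in electronic energy, between the separate, relaxed molecules of the two sides.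

The first further level keeps the functional of the geometry's own level and changes the basis set. Here the saddle point carries a barrier of 25.9 kcal/mol at B3LYP-D3(BJ)/def2-TZVP//B3LYP-D3(BJ)/def2-SVP in the gas phase, in electronic energy, above the separated molecules. The two sides of the reaction are separated by a -23.0 kcal/mol reaction energy at B3LYP-D3(BJ)/def2-TZVP//B3LYP-D3(BJ)/def2-SVP in the gas phase, in electronic energy, between the separate, relaxed molecules of the two sides. With B3LYP-D3(BJ)/def2-SVP as the reference, B3LYP-D3(BJ)/def2-TZVP//B3LYP-D3(BJ)/def2-SVP gives a barrier, counted from the separated molecules, that is 5.2 kcal/mol higher, in electronic energy in the gas phase.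

Now we change the functional. On those geometries the calculation yields a barrier of 23.8 kcal/mol at M06-2X/6-31G(d)//B3LYP-D3(BJ)/def2-SVP in the gas phase, in electronic energy, above the separated molecules. For the whole reaction it yields a -35.6 kcal/mol reaction energy at M06-2X/6-31G(d)//B3LYP-D3(BJ)/def2-SVP in the gas phase, in electronic energy, between the separate, relaxed molecules of the two sides. With B3LYP-D3(BJ)/def2-SVP as the reference, M06-2X/6-31G(d)//B3LYP-D3(BJ)/def2-SVP gives a barrier, counted from the separated molecules, that is 3.1 kcal/mol higher, in electronic energy in the gas phase.

The last functional comes with two basis sets. On the same geometries, the first of the pair brings a barrier of 26.6 kcal/mol at ωB97X-D/6-311+G(d,p)//B3LYP-D3(BJ)/def2-SVP in the gas phase, in electronic energy, above the separated molecules. Beside that barrier stands a -33.3 kcal/mol reaction energy at ωB97X-D/6-311+G(d,p)//B3LYP-D3(BJ)/def2-SVP in the gas phase, in electronic energy, between the separate, relaxed molecules of the two sides. With B3LYP-D3(BJ)/def2-SVP as the reference, ωB97X-D/6-311+G(d,p)//B3LYP-D3(BJ)/def2-SVP gives a barrier, counted from the separated molecules, that is 5.9 kcal/mol higher, in electronic energy in the gas phase.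

On the same geometries, the second of the pair brings a barrier of 28.8 kcal/mol at ωB97X-D/def2-TZVP//B3LYP-D3(BJ)/def2-SVP in the gas phase, in electronic energy, above the separated molecules. For the reaction it brings a -31.4 kcal/mol reaction energy at ωB97X-D/def2-TZVP//B3LYP-D3(BJ)/def2-SVP in the gas phase, in electronic energy, between the separate, relaxed molecules of the two sides. With B3LYP-D3(BJ)/def2-SVP as the reference, ωB97X-D/def2-TZVP//B3LYP-D3(BJ)/def2-SVP gives a barrier, counted from the separated molecules, that is 8.1 kcal/mol higher, in electronic energy in the gas phase.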